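What has to be made and broken in `C[CH:9]([OH:8])[CH:2](C)C[CH:7]=[O:1]>>C[CH:9]=[O:8].C[CH:2]1C[CH:7]1[OH:1]`, and how high is the barrier of that step?

C2-C7 and O1-H8 have to be made, and C9-C2 and O8-H8 have to be broken. In this step, as in every member of its class, a carbon-carbon bond forms, a hydrogen-oxygen bond forms, a carbon-carbon bond breaks, a hydrogen-oxygen bond breaks, a carbon-oxygen single bond becomes a double bond and a carbon-oxygen double bond becomes a single bond; the members are steps that start from one molecule, all from two public data sets and recomputed here. For the class it counts which bonds change and which of them share an atom, nothing else in the molecule; no member has more than 10 non-hydrogen atoms.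

Let us go through the drawing patiently. The starting molecule is a hydroxy aldehyde: an open chain of five carbons with a methyl branch. C7 is the aldehyde carbon, and it carries one hydrogen, the double bond to O1 and a methylene group. That methylene carbon links C7 to C2, and it is the one atom of the chain between those two. C2 carries one hydrogen and a methyl group, and it is bonded to C9. C9 carries one hydrogen, a methyl group and the hydroxyl oxygen O8, and H8 is the hydrogen on O8. At the saddle point the reacting atoms H8, O8, C9, C2, C7 and O1 form a ring of six atoms.

Two molecules come out of this one. The first is acetaldehyde, in which C9-O8 rises to a double bond and C9 keeps its hydrogen and methyl group. The second is a cyclopropanol: the new bond C2-C7 closes a three-membered ring with the methylene carbon, C7-O1 drops to a single bond, and O1 now bears the former H8 as a hydroxyl group on the ring.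

The two barriers are taken from the minimum at the reactant end of the path; one level serves throughout, B3LYP-D3(BJ)/def2-SVP, for geometries and harmonic frequencies too; free energies are for an ideal gas at 1 atm, 298.15 K; in this class one molecule passes through the saddle point. To reach a free energy of activation the electronic barrier is corrected for zero-point energy, for thermal enthalpy and, through minus the temperature times its change, for entropy. The electronic barrier of this step, 59.6 kcal/mol, becomes 55.2 kcal/mol in free energy: the correction amounts to -4.4 kcal/mol. Four in five of 162 counted steps of the class show a correction from -4.0 kcal/mol to -1.5 kcal/mol, median -2.6 kcal/mol; this step's correction lies under that range. A margin of 1.4 kcal/mol around the electronic barrier less 2.6 kcal/mol took in at least four in five of these steps: keep it for a further step. Here: 57.0 kcal/mol with the median correction, 55.2 kcal/mol by the calculation: 1.8 kcal/mol apart, outside the margin.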